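What happens to the atoms in this step, and how far does its computed barrier shift?

Start with the groups at the reacting atoms in the drawing: `C[C:3](C(C#N)C#N)([CH3:4])[N+:5](C)(C)[O-:6]>>C[C:3](C(C#N)C#N)=[CH2:4].C[N:5](C)[OH:6]`.

As drawn, from left to right, this step is a Cope elimination.

The reactant is an amine oxide. N5 carries a formal positive charge, two methyl groups and O6, which carries a formal negative charge. N5 is also bonded to C3. Besides N5, C3 carries three carbon groups: a methyl group, the methyl group of C4, and a carbon bearing two cyano groups and one hydrogen. H4 is one of the three hydrogens on C4.

Across the arrow, H4 passes from C4 to O6: H4-C4 breaks and H4-O6 forms. C3-N5 also breaks, and C4-C3 rises to a double bond.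

Two molecules stand on the right. One is the alkene `[CH2:4]=[C:3](C)C(C#N)C#N`, with a methylene end at C4. The other is the hydroxylamine `C[N:5](C)[OH:6]`, with N5 bonded to two methyl groups and O6 bonded to the former H4.

Barriers are told in electronic energy, at B3LYP-D3(BJ)/def2-SVP; a barrier is counted from the reactant at its lowest located minimum; a solvent model enters by single points alone, on the geometries optimised in the gas phase. For this step a barrier of 19.0 kcal/mol in the gas phase stands beside one of 20.8 kcal/mol in a conductor-like polarizable continuum model of toluene; that makes a shift of +1.8 kcal/mol. Across the 86 steps counted in this class, eight of ten shifts lie from +1.5 kcal/mol to +3.0 kcal/mol, around a median of +2.4 kcal/mol; this step is not one of the counted; it lies within that span. When a further step of the class is taken up, its barrier in the gas phase plus 2.4 kcal/mol stands for the one in the conductor-like model of toluene, the margin being 0.9 kcal/mol, the span's greatest distance from the median; the margin is as wide as the shift scatters in the class and says nothing of a model's accuracy. This step's barrier by the rule is 19.0 kcal/mol plus 2.4 kcal/mol, which is 21.4 kcal/mol, beside 20.8 kcal/mol computed in the conductor-like model of toluene, and that leaves 0.6 kcal/mol, inside the margin; without the 2.4 kcal/mol of the rule the gap is 1.8 kcal/mol. On the same geometries the more reliable ωB97M-V/def2-TZVP gives this step a gas-phase barrier of 27.7 kcal/mol.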